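The forecaster saw the two drawn molecules, the list of bonds that change, the level of theory and the medium; it saw no energy, no length and no bond order from the calculation. The step is `[H]/N=[C:3](/C)[NH2:1].[H]/N=[CH:6]\[O:9]C>>[H]/N=[C:3](/C)[O:9]C.[H]/N=[CH:6]\[NH2:1]`. As drawn, an amino group sits on the imine carbon C3, which also bears a methyl group, and a methoxy group sits on the imine carbon C6, which bears a hydrogen. In the products the two groups have changed places. C6-N1 forms and O9-C3 forms, while C6-O9 breaks and C3-N1 breaks. The reacting atoms C3, N1, C6 and O9 form a ring of four atoms at the transition state.

The forecaster reasoned that both carbons are trigonal and that each carries an imino nitrogen able to take up electron density while the incoming heteroatom adds. It reasoned that each carbon would pass through a roughly tetrahedral arrangement at the same moment. The forecaster argued that the two sides of the equation carry very similar functional groups, so that the energy change should be close to zero. A nearly thermoneutral exchange should, in the forecaster's view, place its transition state in the middle. On the barrier, the forecaster thought that a four-membered cyclic arrangement with two sigma bonds to cut and two to make would be costly in the gas phase. It reasoned that the imino lone pairs would ease the cost somewhat, but that the absence of any proton relay would keep the barrier well above that of an assisted route. At C3, the forecaster expected the departing nitrogen and the arriving oxygen to stand as partial bonds, both stretched about midway between bonded and separated.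

Now the calculation. To name the molecules, partner A is `[H]/N=[CH:6]\[O:9]C`, which bears C6 and O9, and partner B is `[H]/N=[C:3](/C)[NH2:1]`, which bears N1 and C3. The geometry comes before the energies. In partner B, the optimised structures show a C3-N1 distance of 1.38 Å at the reactant end of the path, and the saddle point has a C3-N1 distance of 1.57 Å at the transition state. For this bond, the forecast of 1.95 Å for C3-N1 came out 0.38 Å too long. The other bond at C3 is the one to the methoxy oxygen: the saddle point shows an O9-C3 distance of 1.97 Å, against an O9-C3 distance of 1.35 Å at the product end of the path. The blind forecast of 1.90 Å for O9-C3 at the transition state came out 0.07 Å too short, which counts as a hit. Around the oxygen, O9-C3 at the transition state, 1.97 Å, and C6-O9, 1.98 Å, are about the same. The fourth side of the ring is the new bond to nitrogen, with a C6-N1 distance of 1.53 Å at the transition state. The stationary point carries a single imaginary frequency of 242i cm-1; within that mode, O9-C3 makes up 44% of the stretching of the four forming and breaking bonds in the imaginary mode and C6-O9 makes up 41% of the stretching of the four forming and breaking bonds in the imaginary mode.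

How far has each bond come? For what follows, bond orders are Wiberg bond orders in the IAO basis and charges are IAO charges, at B3LYP-D3(BJ)/def2-SVP. At C6, C6-N1 stands at 69% of its change in bond order at the transition state, and C6-O9 stands at 72% of its change in bond order. At C3, C3-N1 stands at 34% of its change in bond order, and O9-C3 stands at 28% of its change in bond order. Over the whole ring, the four forming and breaking bonds have made 51% of their change in bond order on average. Regarding the place of the saddle point on the path, the blind forecast that the transition state would be central holds: this is a central transition state. The bonds are spread unevenly around that mean, with a synchronicity of 0.74 at the transition state. Charge moves between the molecules as well: partner B has given up 0.36 e of charge at the transition state. On the oxygen the calculation finds O9 with a charge of -0.33 e at the reactant end of the path and O9 with a charge of -0.54 e at the transition state; on the nitrogen it finds N1 with a charge of -0.49 e at the reactant end of the path and N1 with a charge of -0.26 e at the transition state.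

The energies remain. By convention, energies are given in electronic energy at M06-2X/def2-TZVP//B3LYP-D3(BJ)/def2-SVP in the gas phase, unless something else is named, and a barrier is counted from the separated molecules. The two sides of the equation are separated by a -0.7 kcal/mol reaction energy in electronic energy between the separate, relaxed molecules of the two sides at M06-2X/def2-TZVP//B3LYP-D3(BJ)/def2-SVP in the gas phase. What it costs to bring each molecule into its shape at the saddle point is split as follows: the 81.0 kcal/mol of electronic energy to distort partner A, the 19.6 kcal/mol of electronic energy to distort partner B and the electronic interaction energy of -43.7 kcal/mol between them add up to the barrier of 56.9 kcal/mol in electronic energy above the separated molecules at B3LYP-D3(BJ)/def2-SVP in the gas phase. With the single-point energy on the same geometry, the climb comes out as a 64.6 kcal/mol barrier in electronic energy above the separated molecules at M06-2X/def2-TZVP//B3LYP-D3(BJ)/def2-SVP in the gas phase. Here the blind forecast of 40.0 kcal/mol for the barrier in electronic energy above the separated molecules at M06-2X/def2-TZVP//B3LYP-D3(BJ)/def2-SVP in the gas phase came out 24.6 kcal/mol too low.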